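A: Begin with what the forecaster could see: the structures, the bonds that change, the level, the medium and the question put to it. It saw no number from the calculation. The step as drawn is `C[Si](C)(C)/[CH:6]=[CH:3]/[C:5](C)(C)[O:2][C:9]#[N:4]>>C[Si](C)(C)[C@@H:6]([CH:3]=[C:5](C)C)[N:4]=[C:9]=[O:2]`.

B: What class of step is that?

A: As drawn, from left to right, this step is a [3,3]-sigmatropic rearrangement of an allylic cyanate or thiocyanate to an isocyanate or isothiocyanate.

B: Then walk me along the labels, from the left side of the drawing to the right.

A: On the left, C6 and C3 share the double bond. C5 carries two methyl groups, and C6 carries the trimethylsilyl group. O2 joins C5 to C9, and N4 is the cyano nitrogen on C9. N4-C6 forms and O2-C5 breaks. C3-C6 drops to a single bond, C5-C3 rises to a double bond and C9-O2 rises to a double bond. N4-C9 is drawn triple on the left and double on the right. On the right, C6 holds N4, the silicon group and C3. At the transition state the reacting atoms C6, C3, C5, O2, C9 and N4 form a ring of six.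

B: What did the forecaster make of that drawing?

A: It reasoned that the cyanate would be a high-energy isomer and the isocyanate strongly stabilized. It expected a strongly exothermic step and therefore a transition state that would resemble the reactant and stand early on the path. It also expected a low barrier.

B: And the two bonds that change most plainly in the drawing?

A: The forecaster reasoned that the two methyl groups on C5 would let O2-C5 ionize easily. It thought the trimethylsilyl group on C6 would support a positive charge at that carbon. The forecaster pictured a loose transition state. The breaking carbon-oxygen bond should stretch well beyond its normal value. The forming nitrogen-carbon bond should be long there.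

B: Now to the calculation. Take the breaking bond.

A: The path starts with O2-C5 at 1.52 Å at the reactant end of the path. The optimised transition state has O2-C5 at 2.09 Å at the transition state. The forecast of 2.05 Å for O2-C5 came out 0.04 Å too short, which counts as a hit.

B: And the forming bond?

A: The path ends with N4-C6 at 1.45 Å at the product end of the path. The transition state has N4-C6 at 2.59 Å at the transition state. The forecast of 2.30 Å for N4-C6 came out 0.29 Å too short.

B: How far have the bonds come, judged by their electrons and not by their lengths?

A: For this, the bond orders are of Wiberg's kind, in the IAO basis and the charges are IAO charges, at B3LYP-D3(BJ)/def2-SVP. The two drawn changes appear at the transition state as a bond order of 0.12 for N4-C6 at the transition state and a bond order of 0.28 for O2-C5. Along the carbon chain the calculation has a bond order of 1.29 for C5-C3 and a bond order of 1.63 for C3-C6. Around the cyano carbon it has a bond order of 1.50 for C9-O2 and a bond order of 2.41 for N4-C9.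

B: Put those on a common scale for me.

A: N4-C6 has covered 12% of the way to its product bond order. Likewise, O2-C5 has covered 64% of the way to its product bond order. Along the path N4-C6 lags behind O2-C5, and the computed path comes with a synchronicity of 0.33 at the transition state.

B: Is there any stop along the way?

A: The path runs in one stage.

B: What happens at the two atoms of the cyano end, N4 and O2?

A: The path starts with N4 with a charge of -0.33 e at the reactant end of the path and O2 with a charge of -0.31 e. The transition state has N4 with a charge of -0.44 e at the transition state and O2 with a charge of -0.42 e.

B: Where on the path does the transition state stand?

A: The two forming and breaking bonds have made 38% of their change in bond order on average, and the blind forecast that the transition state would be early holds: the transition state is early.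

B: That leaves the energies. What is the convention?

A: Here energies are given in enthalpy at B3LYP-D3(BJ)/def2-TZVP//B3LYP-D3(BJ)/def2-SVP in the gas phase and a barrier is counted from the minimum at the reactant end of the path, unless something else is named. The step as a whole comes with a -25.3 kcal/mol reaction energy at B3LYP-D3(BJ)/def2-TZVP//B3LYP-D3(BJ)/def2-SVP in the gas phase, in enthalpy, between the minima at the two ends of the path.

B: Does a continuum medium touch the barrier?

A: At B3LYP-D3(BJ)/def2-SVP, in electronic energy, the SMD (solvation model based on density) continuum model of acetonitrile in place of the gas phase lowers the barrier, counted from the reactant at its lowest located minimum, by 1.7 kcal/mol. For the other medium, at B3LYP-D3(BJ)/def2-SVP, in electronic energy, the SMD (solvation model based on density) continuum model of toluene in place of the gas phase moves the barrier, counted from the reactant at its lowest located minimum, by 0.9 kcal/mol: the two values count as about the same.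

B: And how high is the climb, method by method?

A: With the saddle point and the minima on both sides kept as optimised at B3LYP-D3(BJ)/def2-SVP, the barrier in enthalpy above the minimum at the reactant end of the path in the gas phase comes to 6.7 kcal/mol at B3LYP-D3(BJ)/def2-SVP, 9.6 kcal/mol at B3LYP/6-31G(d), 16.6 kcal/mol at M06-2X/6-31G(d), 13.1 kcal/mol at ωB97M-V/def2-TZVP and 5.7 kcal/mol at B3LYP-D3(BJ)/def2-TZVP. The blind forecast of 22.0 kcal/mol for the barrier in enthalpy above the minimum at the reactant end of the path at B3LYP-D3(BJ)/def2-TZVP//B3LYP-D3(BJ)/def2-SVP in the gas phase came out 16.3 kcal/mol too high.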